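The reaction as drawn: `C[C:4]1=[C:5](c2cccc(C(F)(F)F)c2)[O:10][C:9](=[O:7])[C:3]1=[O:2]>>C[C:4]([C:5](c1cccc(C(F)(F)F)c1)=[O:10])=[C:3]=[O:2].[C-:9]#[O+:7]`. The step drawn here, read from left to right, is a loss of carbon monoxide from a furan-2,3-dione to an alpha-oxoketene.

Two bonds have to break, O10-C9 and C9-C3, and both of them belong to C9. No bond forms between atoms that start out unconnected; everything else in the step is a change of bond order among atoms that are already joined.

The starting molecule is a five-membered ring made up of C3, C4, C5, O10 and C9. O10 is the ring oxygen, joined by single bonds to C5 and to C9. C9 carries O7 as a carbonyl oxygen, and its neighbour C3 carries O2 in the same way, so the ring holds two adjacent carbonyl carbons. C4 and C5 share the ring's carbon-carbon double bond. C4 bears a methyl group. C5 bears a phenyl ring with a trifluoromethyl group at the meta position. The methyl group and the aryl ring stand outside the list of changing bonds.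

With O10-C9 and C9-C3 broken, C9 and O7 depart as carbon monoxide: C9-O7 rises to a triple bond, with a formal negative charge on C9 and a formal positive charge on O7. The other product is an open chain. In it, O10-C5 rises to a double bond, and C5 is now a ketone carbon bearing the aryl ring. C4-C5 drops to a single bond. C3-C4 rises to a double bond, and C3 now has double bonds to both C4 and O2, the ketene unit, with the methyl group still on C4.

Counted from the reactant at its lowest located minimum; in this class one molecule passes through the saddle point; all at B3LYP-D3(BJ)/def2-SVP in the gas phase, the geometries and harmonic frequencies too. Added here is the change in zero-point energy, the energy that a molecule's vibrations keep even at absolute zero. This reaction's barrier: 35.2 kcal/mol in electronic energy, 32.2 kcal/mol with zero-point energy; the correction is -3.0 kcal/mol. Over 313 counted reactions of the class: a median of -2.8 kcal/mol, -3.0 kcal/mol to -2.5 kcal/mol for four in five. Among these reactions a correction of -2.8 kcal/mol brought the electronic barrier to the one with zero-point energy, within a margin of 0.3 kcal/mol, in at least four cases in five. Here: 32.4 kcal/mol with the median correction, 32.2 kcal/mol by the calculation: 0.2 kcal/mol apart, inside the margin.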